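`CC(C)/[CH:7]=[N+:1](/C)[CH2-:2].Cl[C:4]#[CH:6]>>CC(C)[C@H:7]1[N:1](C)[CH2:2][C:4](Cl)=[CH:6]1`

`CC(C)/[CH:7]=[N+:1](/C)[CH2-:2].CO[C:4]#[CH:6]>>CO[C:4]1=[CH:6][C@@H:7](C(C)C)[N:1](C)[CH2:2]1`

Taken from left to right as drawn, each of the two reactions is a 1,3-dipolar cycloaddition of an azomethine ylide to an alkyne.

The chloro member and the methoxy member have the same azomethine ylide on the left-hand side: C7 carries an isopropyl group and a hydrogen and is doubly bonded to N1, N1 carries a methyl group and the positive charge, and C2, a methylene end on N1, carries the negative charge. Beside the ylide stands an alkyne with the triple bond C6-C4 and a hydrogen on C6. The right-hand side of each reaction holds one neutral molecule with a five-membered ring of N1, C2, C4, C6 and C7. Two bonds form, C7-C6 and C2-C4, and they close this ring. C7-N1 drops to a single bond. C6-C4, triple on the left-hand side, is a double bond on the right-hand side. N1 and C2 carry no formal charge there. No bond of the left-hand side is gone altogether. The one group that is changed is a chlorine atom in the chloro member and a methoxy group, bound through its oxygen, in the methoxy member. On both sides this group sits directly on C4, an atom whose bonds change.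

Structures are not part of the comparison: reactants and products are those optimised at B3LYP-D3(BJ)/def2-SVP for both levels; which member has the lower, that is the more negative, reaction energy is said only for differences above 1.0 kcal/mol; the four reaction energies are electronic energies, computed for the gas phase; right-hand side less left-hand side, taken between the separate, relaxed molecules of the two sides: that is either member's reaction energy.

The reaction energies at B3LYP/def2-SVP are -87.0 kcal/mol (the chloro member) and -89.4 kcal/mol (the methoxy member): a difference of 2.4 kcal/mol, and the methoxy member lies lower.

At B3LYP-D3(BJ)/def2-SVP the chloro member shows a reaction energy of -94.0 kcal/mol, the methoxy member one of -96.5 kcal/mol, so that the methoxy member lies 2.5 kcal/mol lower.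

The methoxy member's reaction energy less the chloro member's equals the energy of an exchange on paper, in which the methoxy member's reaction runs forwards and the chloro member's backwards.

As the level changes, the chloro member's reaction energy shifts by -7.0 kcal/mol, the methoxy member's by -7.1 kcal/mol; with its sign, the difference is -2.4 kcal/mol before and -2.5 kcal/mol after the change, 0.1 kcal/mol apart.

Within the class (876 counted pairs from 582 reactions), signs aside, the median is 7.5 kcal/mol for a reaction energy's shift and 0.6 kcal/mol for a difference's change, and 1.2 kcal/mol bounds the change in eight pairs out of ten; of 784 pairs with a lower member at B3LYP/def2-SVP, that member is still the lower at B3LYP-D3(BJ)/def2-SVP in 755, the other one in none, and the call is too close in 29; this pair is one of the pairs counted for the class.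

Looking ahead to the next pair of this class, the difference at B3LYP-D3(BJ)/def2-SVP can be put equal to the one at B3LYP/def2-SVP, a rule that is off by 1.2 kcal/mol or less eight times out of ten; in 755 of the 784 ranked pairs the lower member stays the same; a difference changes by 0.6 kcal/mol in the median, a reaction energy on its own shifts by 7.5 kcal/mol: at least twice as much; the counts compare one setting with the other and give no verdict on either level.

This pair's own difference changes by 0.1 kcal/mol between the two settings, within the rule's 1.2 kcal/mol; at B3LYP/def2-SVP as at B3LYP-D3(BJ)/def2-SVP, the lower reaction energy belongs to the methoxy member.

How often such an estimate holds was counted on some computed cases of the class; for further cases it may hold less often.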